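`C[Si](C)(C)[N:4]=[N+:6]=[N-:8].CN(C)[CH:7]=[CH2:3]`

On seeing the two structures, the forecaster thought of a cycloaddition in which a three-nitrogen unit would add across a carbon-carbon double bond. It reasoned that the amino group on C7 should push electron density toward C3. The forecaster judged N8 to be the accepting end of the nitrogen chain, and it thought of the silyl-bearing N4 as the donating end. From this pairing the forecaster expected the contact of N8 with C3 to be the tighter one at the saddle point, and it expected the contact of N4 with C7 to be the wider one. The forecaster argued that the donor on the alkene should speed the addition, while it thought that the bending of the nitrogen chain and the silyl group next to C7 would cost something. It also assumed that a bound complex of the reactants would lie somewhat beneath the free molecules, and it guessed the barrier accordingly. With one contact tight and the other wide, and with the bending only partial, the forecaster judged that the transition state would be central.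

The structures as drawn fix the frame of the case. In the naming used from here on, partner A is `C[Si](C)(C)[N:4]=[N+:6]=[N-:8]`, which bears N4, N6 and N8, and partner B is `[CH2:3]=[CH:7]N(C)C`, which bears C3 and C7. The labelled reaction is `C[Si](C)(C)[N:4]=[N+:6]=[N-:8].CN(C)[CH:7]=[CH2:3]>>CN(C)[C@H:7]1[N:4]([Si](C)(C)C)[N:6]=[N:8][CH2:3]1`. Two bonds form, N4-C7 and N8-C3, and no bond breaks. The product `CN(C)[C@@H:7]1[CH2:3][N:8]=[N:6][N:4]1[Si](C)(C)C` is a five-membered ring that carries the trimethylsilyl group on N4 and the dimethylamino group on C7.

Geometry comes before energy. In the optimised saddle point the reacting atoms form a ring of five atoms, and it shows an N4-C7 distance of 2.35 Å at the transition state. The forecast of 2.45 Å for N4-C7 is 0.10 Å longer than the calculated value and counts as a hit. The other new contact appears with an N8-C3 distance of 1.95 Å. For this second distance, the forecast of 2.05 Å for N8-C3 is 0.10 Å longer than the calculated value and counts as a hit. At the far end of the path the ring has an N4-C7 distance of 1.49 Å at the product end of the path and an N8-C3 distance of 1.47 Å.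

A note on definitions is needed at this point: charges are IAO charges and bond orders are Wiberg bond orders in the IAO basis, at B3LYP-D3(BJ)/def2-SVP. By that measure, the bond order of N4-C7 at the transition state, 0.23, is smaller than that of N8-C3, 0.50. The bonds already present in the two molecules respond as well, with a bond order of 1.41 for N4-N6 at the transition state, a bond order of 1.39 for C7-C3 and a bond order of 1.98 for N6-N8. Electron density also moves between the molecules: partner B has given up 0.25 e of charge at the transition state. On the carbon that receives N8, the analysis assigns a charge of -0.41 e on C3 at the reactant end of the path and a charge of -0.31 e on C3 at the transition state. As to the course of the path, the path has a single stage, and along the path N4-C7 lags behind N8-C3.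

The energies need their convention: unless something else is named, an energy here is an electronic energy at ωB97M-V/def2-TZVP on geometries from B3LYP-D3(BJ)/def2-SVP in the gas phase, and a barrier is counted from the complex of the two partners. A decomposition of the saddle point into its two fragments is available, and in it the electronic distortion energy of partner A at B3LYP-D3(BJ)/def2-SVP in the gas phase, 30.2 kcal/mol, is larger than that of partner B, 7.9 kcal/mol. Set against these costs is an electronic interaction energy of -23.1 kcal/mol between the two distorted partners at the transition state at B3LYP-D3(BJ)/def2-SVP in the gas phase. Counted from the free molecules, the calculation finds a barrier of 14.9 kcal/mol in electronic energy above the separated molecules at B3LYP-D3(BJ)/def2-SVP in the gas phase. The ring closure comes with a -18.8 kcal/mol reaction energy in electronic energy between the minima at the two ends of the path at ωB97M-V/def2-TZVP//B3LYP-D3(BJ)/def2-SVP in the gas phase. From the complex, the climb to the saddle point amounts to a barrier of 24.2 kcal/mol in electronic energy above the complex of the two partners at ωB97M-V/def2-TZVP//B3LYP-D3(BJ)/def2-SVP in the gas phase. The blind forecast of 17.0 kcal/mol for the barrier in electronic energy above the complex of the two partners at ωB97M-V/def2-TZVP//B3LYP-D3(BJ)/def2-SVP in the gas phase lies 7.2 kcal/mol under the calculated value.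

What remains is where the saddle point lies along the path. Bond by bond, N4-C7 stands at 25% of its change in bond order at the transition state, and N8-C3 stands at 50% of its change in bond order. On average the two forming bonds stand at 37% of their change in bond order. On the position of the saddle point, the blind forecast that the transition state would be central does not hold: the saddle point is early.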